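`Cl[C:7]#[N+:5][N-:1]c1ccccc1.O=C(C(F)(F)F)[CH:8]=[CH2:4]>>O=C(C(F)(F)F)[C@H:8]1[C:7](Cl)=[N:5][N:1](c2ccccc2)[CH2:4]1`

`Cl[C:7]#[N+:5][N-:1]c1ccccc1.C[CH:8]=[CH2:4]>>C[C@H:8]1[C:7](Cl)=[N:5][N:1](c2ccccc2)[CH2:4]1`

The pair shown is made of two reactions of a single class: each time, from left to right as drawn, a 1,3-dipolar cycloaddition of a nitrile imine to an alkene.

One group is exchanged between the two reactions: C8 carries a trifluoroacetyl group in the trifluoroacetyl member and a methyl group in the methyl member. On the left-hand side of each stand two molecules. One, common to both members, is the nitrile imine, a chain of C7, N5 and N1 with chlorine on C7, a phenyl ring on N1, a formal positive charge on N5 and a formal negative charge on N1; C7-N5 is drawn as a triple bond. The other is the alkene, whose double bond C8-C4 ends in a methylene carbon, C4, and bears the varied group at C8. The right-hand side is one molecule with a ring of five atoms: N1, N5, C7, C8 and C4. Two bonds form, C7-C8 and N1-C4. C8-C4 drops to a single bond, C7-N5 is drawn as a double bond, and the formal charges on N5 and N1 are gone. No connection between two atoms is lost. The varied group stands on C8 on both sides, so it sits directly on an atom whose bonds change. In the trifluoroacetyl member C8 holds the carbonyl carbon of the group, and that carbon holds the oxygen and the trifluoromethyl group, one atom further off from C8. In the methyl member the group is a single carbon with its three hydrogens.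

Reactants and products keep their gas-phase structures, and the solvent model is applied to these in a single-point calculation; the level B3LYP-D3(BJ)/def2-SVP and electronic energy are common to the four reaction energies; lower means further towards the negative; at 1.0 kcal/mol or less apart, two reaction energies are too close to call; for both members the reaction energy is taken between the separate, relaxed molecules of the two sides, right-hand side less left-hand side.

The trifluoroacetyl member has a reaction energy of -66.5 kcal/mol in the gas phase, the methyl member one of -71.2 kcal/mol; the methyl member's reaction energy is the lower of the two, by 4.7 kcal/mol.

In a conductor-like polarizable continuum model of acetonitrile the trifluoroacetyl member shows a reaction energy of -66.3 kcal/mol, the methyl member one of -72.0 kcal/mol; the difference comes to 5.7 kcal/mol, and the lower value belongs to the methyl member.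

The difference, the methyl member's reaction energy less the trifluoroacetyl member's, is itself a reaction energy: that of a formal exchange, the methyl member's reaction run forwards and the trifluoroacetyl member's run backwards.

The trifluoroacetyl member's reaction energy shifts by +0.2 kcal/mol between the gas phase and the conductor-like model of acetonitrile; the methyl member's shifts by -0.8 kcal/mol: the difference goes from -4.7 kcal/mol to -5.7 kcal/mol, a change of 1.0 kcal/mol.

For this class the count runs over 178 pairs, which draw on 213 reactions: a pair's difference changes by a median of 0.7 kcal/mol, against 1.2 kcal/mol for a reaction energy alone, both as sizes; in eight pairs out of ten the change is 1.2 kcal/mol or less; for the 123 pairs that can be ranked in the gas phase, the ranking in the conductor-like model of acetonitrile is the same in 109, reversed in none and too close to call in 14; the pairs counted for the class include this pair.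

On a further pair from this class, carry the difference in the gas phase over unchanged; eight times out of ten the difference in the conductor-like model of acetonitrile lies within 1.2 kcal/mol of that; the ranking is kept in 109 of 123 ranked pairs; for a single reaction energy the median shift is 1.2 kcal/mol: above a difference's 0.7 kcal/mol, yet under twice that; the accuracy of the continuum model is not what these counts test.

Carried over unchanged, this pair's difference would be off by 1.0 kcal/mol, within the 1.2 kcal/mol allowed; the methyl member stays the lower member, in the gas phase and in the conductor-like model of acetonitrile.

How often such an estimate holds was counted on some computed cases of the class; for further cases it may hold less often.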